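Which bonds change across `C[C:7](=[O:3])[SiH2:8]C1CC1>>C[C:7][O:3][SiH2:8]C1CC1`, and what does each side of this step consist of? In the reactant, `C[C:7](=[O:3])[SiH2:8]C1CC1`, C7 is a carbonyl carbon: it bears a methyl group, a double bond to O3, and Si8 as its third partner. Si8 carries two hydrogens and a cyclopropyl group, bound through one ring carbon. As drawn, from left to right, this step is a 1,2-shift of silicon from carbon to oxygen in an acylsilane. The product, `C[C:7][O:3][SiH2:8]C1CC1`, is a carbene: C7 is drawn with two bonds alone, one to the methyl carbon and one to O3, and it carries neither hydrogen nor charge. O3 stands between C7 and Si8. On the product side Si8-O3 is a new bond, Si8-C7 is lost, and C7-O3 drops to a single bond. A reaction energy is the difference between the reactant and the product, each at its lowest located minimum; one set of geometries, optimised at B3LYP-D3(BJ)/def2-SVP, serves both levels; the energies are electronic, in the gas phase. The reaction energy of this step is 25.6 kcal/mol at M06-2X/def2-TZVP, 25.9 kcal/mol at ωB97M-V/def2-TZVP: a shift of +0.3 kcal/mol. Among the 105 steps counted for this class, the median shift is +0.6 kcal/mol and eight of ten fall between +0.3 kcal/mol and +0.8 kcal/mol; this step is among those counted and lies at the lower end of that span. For a further step of this class, add 0.6 kcal/mol to the value at M06-2X/def2-TZVP, and the result estimates that step's reaction energy at ωB97M-V/def2-TZVP, give or take 0.3 kcal/mol, that span's farthest reach from its median; it is the shift's spread that the margin measures: how near either level comes to the true value is another matter. Worked on this step, 25.6 kcal/mol plus 0.6 kcal/mol makes 26.2 kcal/mol; the value computed at ωB97M-V/def2-TZVP is 25.9 kcal/mol, 0.3 kcal/mol away, inside the margin.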